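`CC/[C:8](C)=[S+:1]/[O-:3].N#C[C:5]#[C:4]C#N>>CC[C@@:8]1(C)[S:1][O:3][C:4](C#N)=[C:5]1C#N`

`C/[C:8](c1c(F)c(F)c(F)c(F)c1F)=[S+:1]\[O-:3].N#C[C:5]#[C:4]C#N>>C[C@@:8]1(c2c(F)c(F)c(F)c(F)c2F)[S:1][O:3][C:4](C#N)=[C:5]1C#N`

Taken from left to right as drawn, the one reaction is a 1,3-dipolar cycloaddition of a sulfine (a thiocarbonyl oxide) to an alkyne and so is the other.

Same in the ethyl member and the pentafluorophenyl member: the alkyne, with C5 and C4 joined by a triple bond and one cyano group on each of them, and the sulfine core, where C8 is double-bonded to S1 and S1 bears O3, with a formal plus on S1 and a formal minus on O3. A methyl group stands on C8 in both as well.

Each left-hand side is two separate molecules, the sulfine and the alkyne. Each right-hand side is one molecule with a five-membered ring running C8, S1, O3, C4, C5 and back to C8. The right-hand side has two bonds that the left-hand side lacks: C8-C5 forms and O3-C4 forms. C8-S1 drops to a single bond and C5-C4 drops to a double bond. The formal charges on S1 and O3 are gone on the right-hand side.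

The one group that changes is the second substituent on C8: an ethyl group in the ethyl member, and in the pentafluorophenyl member a six-carbon ring with fluorine on five of its carbons, joined to C8 through the remaining one. On the left-hand side this group stands directly on C8, the sulfine carbon, an atom whose bonds change. On the right-hand side it stands on that same atom, now a ring atom bonded to S1 and C5.

A reaction energy is, for both members, the difference between the separate, relaxed molecules of the two sides, left-hand side subtracted from right-hand side; the structures of reactants and products were optimised once, in the gas phase, and both media use them; lower means further towards the negative; at 1.0 kcal/mol or less apart, two reaction energies are too close to call; the level B3LYP-D3(BJ)/def2-SVP and electronic energy are common to the four reaction energies.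

In the gas phase the ethyl member shows a reaction energy of -58.5 kcal/mol, the pentafluorophenyl member one of -53.0 kcal/mol: a difference of 5.5 kcal/mol, and the ethyl member lies lower.

The ethyl member has a reaction energy of -56.4 kcal/mol in a conductor-like polarizable continuum model of acetonitrile, the pentafluorophenyl member one of -52.2 kcal/mol: a difference of 4.2 kcal/mol, and the ethyl member lies lower.

The pentafluorophenyl member's reaction energy less the ethyl member's equals the energy of an exchange on paper, in which the pentafluorophenyl member's reaction runs forwards and the ethyl member's backwards.

As the medium changes, the ethyl member's reaction energy shifts by +2.1 kcal/mol, the pentafluorophenyl member's by +0.8 kcal/mol; the difference between the two changes by 1.3 kcal/mol, from +5.5 kcal/mol to +4.2 kcal/mol.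

For 566 pairs from 461 reactions of the class, by size, reaction energies shift by 4.7 kcal/mol in the median and differences change by 0.5 kcal/mol; eight in ten differences change by no more than 1.0 kcal/mol; 435 pairs can be ranked in the gas phase, and in the conductor-like model of acetonitrile the ranking is unchanged in 411, reversed in 1 and lost, as too close, in 23; this pair was itself counted.

For a pair of the class that was not counted, take the difference in the conductor-like model of acetonitrile to be its value in the gas phase: within 1.0 kcal/mol of that value eight times out of ten; the ranking is kept in 411 of 435 ranked pairs; one reaction energy alone shifts by 4.7 kcal/mol in the median, at least double the 0.5 kcal/mol of a difference; whether the continuum model is right in itself, these counts do not say.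

For this pair the rule is off by 1.3 kcal/mol, a miss outside the 1.0 kcal/mol that covers eight pairs in ten; the ethyl member stays the lower member, in the gas phase and in the conductor-like model of acetonitrile.

How often such an estimate holds was counted on some computed cases of the class; for further cases it may hold less often.

A basis as small as def2-SVP describes oxidised sulfur poorly. The gas-phase reaction energies are better taken from ωB97M-V/def2-TZVP, which on the same geometries gives -52.4 kcal/mol for the ethyl member and -48.0 kcal/mol for the pentafluorophenyl member.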